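How high is the barrier for `C[C:6](=[O:1])[O:7][C@@H:2](C(F)(F)F)[CH2:4]C#N>>C[C:6]([OH:1])=[O:7].N#C/[CH:4]=[CH:2]/C(F)(F)F`, and what does the transition state of this step look like?

The forecaster pictured the acetate using its own O1 to pluck H4 from C4 while C2-O7 stretched, all within a ring of six atoms.

The step drawn here, read from left to right, is an ester pyrolysis (syn elimination of an acid from a carboxylic or carbonic ester).

Before going on, take the drawing atom by atom, because everything else rests on it. C2 bears the trifluoromethyl group and the ester oxygen O7. Its neighbour C4 bears the cyano group and two hydrogens, and one of those hydrogens is H4. C6 is the carbonyl carbon of the acetate, and O1 is the oxygen doubly bonded to it. One molecule goes in and two come out: acetic acid, with the former H4 now on O1, and an alkene carrying the cyano group on C4 and the trifluoromethyl group on C2. Three bonds are drawn to change directly: H4-O1 forms, H4-C4 breaks and C2-O7 breaks. In the drawing of the products C4-C2 rises to a double bond, O7-C6 rises to a double bond and C6-O1 drops to a single bond.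

Now back to the forecaster, who looked at the two groups in turn. The forecaster reasoned that the cyano group on C4 would make H4 acidic and would ease its departure. The forecaster argued that the trifluoromethyl group would disfavour positive charge on C2, and that C2-O7 should resist stretching until the hydrogen transfer was well on its way. The forecaster expected a short H4-O1 distance at the transition state. It also expected a C2-O7 bond that was lengthened yet still close to a bonding contact. For the barrier, the forecaster reasoned that the trifluoromethyl group would raise the cost of loosening the carbon-oxygen bond, and that the cyano group would offset part of that cost. The forecaster inferred one figure for the barrier from that balance. The forecaster pictured the hydrogen transfer as advanced, with C2-O7 partly broken and C4-C2 partly double. It concluded that the transition state would lie in the middle of the path.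

That leaves three questions for the calculation: how long the changing bonds are, how far each has come, and how high the climb is. Start with the distances. In the reactant the two bonds that are going to break stand at an H4-C4 distance of 1.10 Å at the reactant end of the path and a C2-O7 distance of 1.42 Å.

The acid at the far end of the path has an H4-O1 distance of 0.97 Å at the product end of the path, and the optimised saddle point has an H4-O1 distance of 1.12 Å at the transition state. The forecast of 1.28 Å for H4-O1 proved 0.16 Å too long.

On the carbon side of the migrating hydrogen, the saddle point has an H4-C4 distance of 1.52 Å, and the atoms of the ring's carbon end carry an angle H4-C4-C2-O7 of -10° at the transition state. The bond to the ester oxygen comes next, with a C2-O7 distance of 1.74 Å at the transition state. The forecast of 2.00 Å for C2-O7 proved 0.26 Å too long.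

Distances alone leave the second question open, so we turn to bond orders. The bond orders are of Wiberg's kind, in the IAO basis and the charges are IAO charges, at B3LYP-D3(BJ)/def2-SVP. The saddle point carries a bond order of 0.53 for H4-O1 at the transition state, a bond order of 0.29 for H4-C4 and a bond order of 0.55 for C2-O7. Inside the acetate unit stand a bond order of 1.41 for O7-C6 and a bond order of 1.41 for C6-O1, and the carbon pair of the coming alkene has a bond order of 1.24 for C4-C2.

Expressed as progress, H4-O1 has made 66% of its change in bond order, and H4-C4 has made 68% of its change in bond order. For the ester oxygen's bond, C2-O7 has made 42% of its change in bond order. The three forming and breaking bonds have made 59% of their change in bond order on average. The path runs in one stage. The blind forecast that the transition state would be central holds: this is a central transition state.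

Now the height of the climb. Here the level is ωB97M-V/def2-TZVP//B3LYP-D3(BJ)/def2-SVP in the gas phase, energies are told in electronic energy and a barrier is measured from the minimum at the reactant end of the path, save where something else is named. The step as a whole comes with a reaction energy that comes to 9.0 kcal/mol in electronic energy between the minima at the two ends of the path at ωB97M-V/def2-TZVP//B3LYP-D3(BJ)/def2-SVP in the gas phase.

A surrounding continuum is the next thing to try on the saddle point. Going from the gas phase to a conductor-like polarizable continuum model of acetonitrile at B3LYP-D3(BJ)/def2-SVP, in electronic energy, lowers the barrier, counted from the reactant at its lowest located minimum, by 1.6 kcal/mol. Going from the gas phase to a conductor-like polarizable continuum model of toluene at B3LYP-D3(BJ)/def2-SVP, in electronic energy, moves the barrier, counted from the reactant at its lowest located minimum, by 0.9 kcal/mol: the two values count as about the same.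

Finally, the barrier itself. On the geometries optimised at B3LYP-D3(BJ)/def2-SVP, the saddle point's and those of the minima on both sides, the barrier in electronic energy above the minimum at the reactant end of the path in the gas phase comes to 39.6 kcal/mol at B3LYP-D3(BJ)/def2-SVP, 39.6 kcal/mol at B3LYP-D3(BJ)/def2-TZVP, 39.5 kcal/mol at PBE0-D3(BJ)/def2-SVP, 39.4 kcal/mol at PBE0-D3(BJ)/def2-TZVP and 43.1 kcal/mol at ωB97M-V/def2-TZVP. The blind forecast of 43.0 kcal/mol for the barrier in electronic energy above the minimum at the reactant end of the path at ωB97M-V/def2-TZVP//B3LYP-D3(BJ)/def2-SVP in the gas phase proved 0.1 kcal/mol too low, which counts as a hit.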